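Which bonds have to be made and broken in `C[C:3](C)=[N+:8]=[N-:6].CC(C)(C)[C:4]#[C:9]C>>CC(C)(C)[C:4]1=[C:9](C)[C:3](C)(C)[N:8]=[N:6]1`? Two bonds form, C3-C9 and N6-C4, and none breaks as drawn. C3-N8 drops to a single bond. C9-C4 stands as a triple bond on the left and as a double bond on the right. As drawn, from left to right, this step is a 1,3-dipolar cycloaddition of a diazo compound to an alkyne.

What do the structures settle? C3 carries two methyl groups, C4 carries the tert-butyl group and C9 carries one methyl group. The drawn product has a ring of five atoms: C3, N8, N6, C4 and C9. At the saddle point, the reacting atoms form a ring of five atoms. The structures say nothing about its height, and a sceptic asks two things here. How high is this saddle point, and how far does the number differ from one level to another?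

A number is only as clear as its origin. The saddle point and the minima on both sides were optimised at B3LYP-D3(BJ)/def2-SVP, and every other level here is a single point on those structures. The level is B3LYP-D3(BJ)/def2-SVP in the gas phase, the energies are given in electronic energy and a barrier is counted from the complex of the two partners, unless something else is named.

The starting number is a barrier of 18.1 kcal/mol in electronic energy above the complex of the two partners at B3LYP-D3(BJ)/def2-SVP in the gas phase. Does a second level return that value? The next single point yields a barrier of 18.0 kcal/mol in electronic energy above the complex of the two partners at PBE0-D3(BJ)/def2-TZVP//B3LYP-D3(BJ)/def2-SVP in the gas phase. Another name of functional brings a barrier of 21.2 kcal/mol in electronic energy above the complex of the two partners at M06-2X/def2-TZVP//B3LYP-D3(BJ)/def2-SVP in the gas phase. Three single points remain, and their levels share one functional name and differ in basis set. One of them yields a barrier of 21.0 kcal/mol in electronic energy above the complex of the two partners at ωB97X-D/def2-SVP//B3LYP-D3(BJ)/def2-SVP in the gas phase. The second brings a barrier of 20.8 kcal/mol in electronic energy above the complex of the two partners at ωB97X-D/6-311+G(d,p)//B3LYP-D3(BJ)/def2-SVP in the gas phase. The remaining one comes to a barrier of 22.2 kcal/mol in electronic energy above the complex of the two partners at ωB97X-D/def2-TZVP//B3LYP-D3(BJ)/def2-SVP in the gas phase.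

The same doubt applies to the two ends of the path. What energy separates them? The geometry's own level returns a reaction energy that comes to -48.3 kcal/mol in electronic energy between the minima at the two ends of the path at B3LYP-D3(BJ)/def2-SVP in the gas phase. The next single point yields a reaction energy that comes to -54.8 kcal/mol in electronic energy between the minima at the two ends of the path at PBE0-D3(BJ)/def2-TZVP//B3LYP-D3(BJ)/def2-SVP in the gas phase. After it stands a reaction energy that comes to -48.7 kcal/mol in electronic energy between the minima at the two ends of the path at M06-2X/def2-TZVP//B3LYP-D3(BJ)/def2-SVP in the gas phase. The three remaining levels bring, in turn, a reaction energy that comes to -55.0 kcal/mol in electronic energy between the minima at the two ends of the path at ωB97X-D/def2-SVP//B3LYP-D3(BJ)/def2-SVP in the gas phase. Then comes a reaction energy that comes to -53.4 kcal/mol in electronic energy between the minima at the two ends of the path at ωB97X-D/6-311+G(d,p)//B3LYP-D3(BJ)/def2-SVP in the gas phase. The series closes with a reaction energy that comes to -51.3 kcal/mol in electronic energy between the minima at the two ends of the path at ωB97X-D/def2-TZVP//B3LYP-D3(BJ)/def2-SVP in the gas phase.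

How large is each difference in the barrier, measured against the geometry's own level? The order of levels stays as it was. For the opening comparison, in electronic energy in the gas phase, the change from B3LYP-D3(BJ)/def2-SVP to PBE0-D3(BJ)/def2-TZVP//B3LYP-D3(BJ)/def2-SVP moves the barrier, counted from the complex of the two partners, by 0.1 kcal/mol: the two values count as about the same. The next comparison is plain to state: in electronic energy in the gas phase, the change from B3LYP-D3(BJ)/def2-SVP to M06-2X/def2-TZVP//B3LYP-D3(BJ)/def2-SVP raises the barrier, counted from the complex of the two partners, by 3.1 kcal/mol. Now the three levels with a shared functional name, one basis set at a time. With the basis set of the geometry, in electronic energy in the gas phase, the change from B3LYP-D3(BJ)/def2-SVP to ωB97X-D/def2-SVP//B3LYP-D3(BJ)/def2-SVP raises the barrier, counted from the complex of the two partners, by 2.9 kcal/mol. Then, in electronic energy in the gas phase, the change from B3LYP-D3(BJ)/def2-SVP to ωB97X-D/6-311+G(d,p)//B3LYP-D3(BJ)/def2-SVP raises the barrier, counted from the complex of the two partners, by 2.7 kcal/mol. Finally, in electronic energy in the gas phase, the change from B3LYP-D3(BJ)/def2-SVP to ωB97X-D/def2-TZVP//B3LYP-D3(BJ)/def2-SVP raises the barrier, counted from the complex of the two partners, by 4.1 kcal/mol.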